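Structures first. The reaction as drawn for the 1,3-dioxolan-2-yl member is `CO[c:8]1[cH:7][cH:9]o[cH:2]1.C1COC([CH:5]=[O:3])O1>>CO[C:8]1=[CH:7][C@@H:9]2O[C@H:2]1[C@H:5](C1OCCO1)[O:3]2`. The other member takes `[O:3]=[CH:5]C(F)F` in place of `[O:3]=[CH:5]C1OCCO1`. The furan `CO[c:8]1[cH:7][cH:9]o[cH:2]1` stays the same in both. I read it round the ring. The methoxy group sits on C8. C2 is next to C8, C9 is next to C7, and the ring oxygen lies between C2 and C9. On the aldehyde side, C5 carries the double bond to O3 and the varied group. Two bonds form: C2-C5 and C9-O3. C5-O3 drops to a single bond. C8-C7 rises to a double bond, and C2-C8 and C7-C9 drop to single bonds. The varied group stands on C5 itself, an atom that gains a bond. In one member it is a five-membered ring with two oxygens, both on the carbon joined to C5. In the other it is one carbon with two fluorines.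

Now to what one would expect from these structures. The forecaster reasoned that the barrier would hang mainly on how electron-poor the carbonyl was. Two fluorines on the carbon joined to C5 should make C5 markedly more electrophilic. The two ring oxygens should be a much milder acceptor. The forecaster thought the compact difluoromethyl group would also suit the approach of the furan better than the larger ring. The forecaster expected the difluoromethyl member to have the lower barrier, with electronic activation as the main reason. The forecaster guessed a size for that gap as well.

What follows is electronic energy at ωB97M-V/def2-TZVP on geometries from B3LYP-D3(BJ)/def2-SVP in the gas phase, with each barrier counted from the separated molecules, wherever nothing else is named. The blind forecast that the difluoromethyl member would have the lower barrier holds: the barrier in electronic energy above the separated molecules at ωB97M-V/def2-TZVP//B3LYP-D3(BJ)/def2-SVP in the gas phase for the 1,3-dioxolan-2-yl member, 15.8 kcal/mol, is higher than that for the difluoromethyl member, 11.3 kcal/mol. On the size of the gap, the blind forecast of 3.0 kcal/mol for the gap by which the difluoromethyl member would lie below the other, both barriers taken in electronic energy above the separated molecules at ωB97M-V/def2-TZVP//B3LYP-D3(BJ)/def2-SVP in the gas phase, came out 1.5 kcal/mol too small, which counts as a hit. In the calculation, the barrier in electronic energy above the separated molecules at ωB97M-V/def2-TZVP//B3LYP-D3(BJ)/def2-SVP in the gas phase of the 1,3-dioxolan-2-yl member lies 4.5 kcal/mol above that of the difluoromethyl member.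

Now I go to the transition states. By bond order is meant the Wiberg bond order in the IAO basis, by charge the IAO charge, at B3LYP-D3(BJ)/def2-SVP. The varied group sits on C5. The bond I ask about now is C2-C5, and I set C9-O3 beside it. C2-C5 is further along than C9-O3 at the transition state of the 1,3-dioxolan-2-yl member. I check the second member the same way. C2-C5 is further along than C9-O3 at the transition state of the difluoromethyl member. How far has each bond come, and what charges do C9, C5 and O3 carry? The two members are about the same in the share of its change in bond order that C2-C5 has made, the share of its change in bond order that C9-O3 has made, the charge on C9, the charge on C5 and the charge on O3, all at the transition state. Where on the path do I stand? The transition state is central in both members. That leaves the furan end of the new bond to C5. There I find 0.00 e on C2 at the transition state of the 1,3-dioxolan-2-yl member, and then 0.02 e on C2 at the transition state of the difluoromethyl member.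

Where does the step end? The reaction energy in electronic energy between the separate, relaxed molecules of the two sides at ωB97M-V/def2-TZVP//B3LYP-D3(BJ)/def2-SVP in the gas phase for the difluoromethyl member, -9.5 kcal/mol, and that for the 1,3-dioxolan-2-yl member, -8.6 kcal/mol, are about the same. One more comparison of the two barriers stays open. In the computed values, the barrier in electronic energy above the separated molecules at B3LYP-D3(BJ)/def2-SVP in the gas phase for the 1,3-dioxolan-2-yl member, 12.7 kcal/mol, is higher than that for the difluoromethyl member, 8.0 kcal/mol.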